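The reactant side shows an imidic acid: a carbon that carries a hydroxyl group, is doubly bonded to an imine nitrogen with one hydrogen, and is singly bonded to the methyl-bearing end carbon of an allene. The whole step reads `[H]/[N:1]=[C:3](/O)[C:5](C)=C=C>>[H]/[O+]=[C-:3]\[NH:1][C:5](C)=C=C`. As drawn, C5-N1 forms and C3-C5 breaks, and the allenyl group ends up on nitrogen.

The IAO charges on the labelled atoms, at B3LYP-D3(BJ)/def2-SVP, in e, each at the reactant end of the path, at the transition state and at the product end: C3 0.36, 0.12, 0.00; C5 -0.07, 0.08, 0.06; N1 -0.51, -0.40, -0.26.

C3 is the carbon between the hydroxyl oxygen and the imine nitrogen, drawn on the product side with a formal negative charge next to a positively charged oxygen; on the way to the transition state C3 has become more negative by 0.24 e: the largest such shift among the labelled atoms. C5 is the allene carbon that bears the methyl group and exchanges its carbon neighbour for nitrogen; on the way to the transition state C5 has become more positive by 0.15 e: the largest such shift among the labelled atoms.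

The Wiberg bond orders (IAO basis, at B3LYP-D3(BJ)/def2-SVP) of the bonds that change, again at the reactant end of the path, the transition state and the product end: C5-N1 0.03, 0.65, 1.03; C3-C5 1.00, 0.70, 0.04; C3-N1 1.80, 1.24, 1.38. The bond from C3 to oxygen also changes, from single to double as drawn, but is not counted here or below.

At the saddle point the reacting atoms N1, C3 and C5 form a ring of three atoms, with the allenyl carbon bound to both of its partners. In the calculation, among the bonds that form or break the one furthest along at the transition state is C5-N1, which forms, at 62% of its change in bond order; the one least far along is C3-C5, which breaks, at 32%. The synchronicity at the transition state is 0.68: it is counted only over the bonds that form or break (C5-N1 and C3-C5), not over those that only change their order, and 1 would mean that all of them have gone through the same share of their change in bond order.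

Reactant end of the path, transition state, product end: in that order, the sum of the Wiberg orders of the changing bonds that end at one atom: C3 (C3-C5 and C3-N1): 2.80, 1.94, 1.42, the transition state's neither the lowest nor the highest of the three by as much as 0.10; C5 (C5-N1 and C3-C5): 1.03, 1.35, 1.07, the transition state's the highest of the three.

For the passage of the allenyl group from carbon to nitrogen the calculation gives an 87.8 kcal/mol barrier in electronic energy above the minimum at the reactant end of the path at ωB97M-V/def2-TZVP//B3LYP-D3(BJ)/def2-SVP in the gas phase.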